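`C[C@@:5]1([CH:4]=O)[CH:1]=[CH:8][CH:2]=[C:9]1C1CCCC1>>C[C:5]1=[CH:1][CH:8]=[CH:2][C@:9]1(C1CCCC1)[CH:4]=O`

`COC(=O)C[C:9]1=[CH:2][CH:8]=[CH:1][C@:5]1(C)[CH:4]=O>>COC(=O)C[C@@:9]1([CH:4]=O)[CH:2]=[CH:8][CH:1]=[C:5]1C`

Each of the two reactions drawn here, read from left to right, is a [1,5]-sigmatropic shift of an acyl group around a cyclopentadiene ring.

Handedness aside, the single change between the two structures is the group on C9: a cyclopentyl ring in the cyclopentyl member, and a methylene carrying a methyl ester in the (methoxycarbonyl)methyl member. The rest of the two reactants is drawn alike, except for the opposite configuration at C5, which has no effect on the barriers. Each is a cyclopentadiene whose five ring carbons run C5, C1, C8, C2, C9 and back to C5. C5 is the saturated ring atom; it bears a methyl group and a formyl group, whose carbon is C4. The two ring double bonds lie between C1 and C8 and between C2 and C9. In both reactions C4-C9 forms and C4-C5 breaks, and the formyl group ends on C9, the ring neighbour of C5. In the same step C5-C1 rises to a double bond, C2-C8 rises to a double bond, C9-C2 drops to a single bond and C8-C1 drops to a single bond. The varied group sits directly on a reacting atom: C9 is one end of the new bond. Each product is again a cyclopentadiene, with C9 as its saturated ring atom, bearing the varied group and the formyl group, and with C5 as a doubly bonded ring carbon bearing the methyl group.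

The level and the medium stay the same throughout: B3LYP-D3(BJ)/def2-SVP, in the gas phase; either member's barrier starts from the reactant at its lowest located minimum; which barrier is the lower is said only for gaps over 1.0 kcal/mol; the geometries come from B3LYP-D3(BJ)/def2-SVP for both kinds of energy, the harmonic frequencies from the same level; for the free energies every molecule counts as an ideal gas at 1 atm and 298.15 K.

In electronic energy the calculation gives 13.8 kcal/mol for the cyclopentyl member and 14.5 kcal/mol for the (methoxycarbonyl)methyl member; with 0.7 kcal/mol between the two, the barriers are too close to call.

In free energy the barrier is 13.5 kcal/mol for the cyclopentyl member and 12.4 kcal/mol for the (methoxycarbonyl)methyl member; between the two lies a gap of 1.1 kcal/mol, the (methoxycarbonyl)methyl member being the lower.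

Between electronic energy and free energy the two barriers move by -0.3 kcal/mol (the cyclopentyl member) and -2.1 kcal/mol (the (methoxycarbonyl)methyl member); the gap between the two, counted as the (methoxycarbonyl)methyl member's barrier less the cyclopentyl member's, changes from +0.7 kcal/mol to -1.1 kcal/mol, by 1.8 kcal/mol.

With 155 pairs of 129 reactions of this class counted, the median size of a barrier's move is 0.6 kcal/mol, that of a gap's move 0.5 kcal/mol; 1.0 kcal/mol or less is the move of eight gaps in ten; the order that is called in electronic energy, in 65 pairs, stands in free energy in 55, is turned round in none and is too close to call in 10; this pair is among those counted.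

Where a further pair of the class comes in, what the gap is in electronic energy serves as the estimate in free energy, and eight of ten stay within 1.0 kcal/mol of that; against a gap's 0.5 kcal/mol, a barrier's own median move is 0.6 kcal/mol: more, but not twice as much; what is counted is what the change of the kind of energy does to a pair's gap, not the error of the harmonic treatment.

Worked on this pair: a move of 1.8 kcal/mol, beyond the allowance of 1.0 kcal/mol; in electronic energy the two are too close to call; in free energy the (methoxycarbonyl)methyl member has the lower barrier.

How often such an estimate holds was counted on some computed cases of the class; for further cases it may hold less often.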